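Which bonds have to be made and broken in `CC(=O)[N-:7][N+:5](C)=[CH2:8].CC(=O)[C:6](C)=[CH2:1]>>CC(=O)[N:7]1[N:5](C)[CH2:8][C@@:6](C)(C(C)=O)[CH2:1]1`, and how far does the barrier of this step depend on the kind of calculation?

As drawn, from left to right, this step is a 1,3-dipolar cycloaddition of an azomethine imine to an alkene.

The two bonds to make are C8-C6 and N7-C1. Nothing breaks outright: C8-N5 drops to a single bond, and C6-C1 drops to a single bond. In the azomethine imine, C8 is a methylene carbon double-bonded to N5. N5 carries a methyl group and the formal positive charge. N7, bonded to N5, carries the formal negative charge and an acetyl group. In the alkene, C1 is a methylene carbon with two hydrogens, and C6 bears a methyl group and an acetyl group. The product holds a new five-membered ring of N7, N5, C8, C6 and C1. Both formal charges are gone from it, and C6 is a quaternary stereocentre bonded to C8 and C1 besides its methyl and acetyl groups.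

Both barriers are electronic energies in the gas phase, counted from the separated molecules, on geometries from B3LYP-D3(BJ)/def2-SVP. This step's numbers are for its exo transition state. From B3LYP-D3(BJ)/def2-SVP to B3LYP-D3(BJ)/def2-TZVP this step's barrier goes from 4.0 kcal/mol to 8.1 kcal/mol: by +4.1 kcal/mol. The class's own record, 97 steps computed alike: a median move of +4.2 kcal/mol, eight of ten from +3.5 kcal/mol to +5.0 kcal/mol: this step lies inside that span. For a next step computed alike expect the barrier at B3LYP-D3(BJ)/def2-TZVP within 0.8 kcal/mol of its barrier at B3LYP-D3(BJ)/def2-SVP plus the class's median: of the steps counted, eight of ten or more bear that out. Taken as it is, this step's barrier at B3LYP-D3(BJ)/def2-SVP misses the one at B3LYP-D3(BJ)/def2-TZVP by 4.1 kcal/mol; with the median added it reads 8.2 kcal/mol and misses by 0.1 kcal/mol: within the allowance. This step belongs to the 97 steps counted.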